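All the forecaster could see was the drawing of the reaction, the bonds that change, the level and the medium, and it could see no number from the calculation. The barrier, the lengths at the top of the climb and the place of that top along the path were all hidden from it. Here is the drawing, with labels on the reacting atoms: `C[C:3]#[N+:9][S-:6].CC(=O)c1ccc([C:8]#[CH:1])cc1>>CC(=O)c1ccc(-[c:8]2[c:3](C)[n:9][s:6][cH:1]2)cc1`. As drawn, from left to right, this step is a 1,3-dipolar cycloaddition of a nitrile sulfide to an alkyne. Partner A is `C[C:3]#[N+:9][S-:6]`, which bears C3, S6 and N9, and partner B is `[CH:1]#[C:8]c1ccc(C(C)=O)cc1`, which bears C1 and C8.

Read it as you would read any scheme before starting a reaction. In partner A, a methyl group sits on C3, and N9 stands between C3 and S6. In partner B, C1 carries a hydrogen and C8 carries the aryl ring, with an acetyl group opposite the alkyne on that ring. Two bonds form, C3-C8 and S6-C1. The product holds a five-membered ring.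

The forecaster reasoned that a nitrile sulfide would be an unstable and high-lying dipole. It expected that dipole to add to the alkyne with ease. The forecaster judged that a strongly downhill step of a reactive dipole would reach its transition state early. Both new bonds should then be still well short of their final lengths. It expected C3-C8 to be the shorter contact relative to its final bond, and it pictured the large soft sulfur atom keeping S6-C1 further out.

Now to the computed path, beginning with its overall shape. The path runs in one stage. The saddle point on this path has a single imaginary frequency of 387i cm-1. The motion across the top is shared between the two new bonds: C3-C8 makes up 75% of the stretching of the two forming bonds in the imaginary mode, and S6-C1 makes up 25% of the stretching of the two forming bonds in the imaginary mode.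

How far apart are the reacting atoms at the top of the climb? Take the new carbon-carbon bond of the ring, for which the calculation has C3-C8 at 1.45 Å at the product end of the path and C3-C8 at 2.39 Å at the transition state. The forecast of 2.25 Å for C3-C8 came out 0.14 Å too short, which counts as a hit. The new sulfur-carbon bond of the ring comes out with S6-C1 at 1.72 Å at the product end of the path and S6-C1 at 2.54 Å at the transition state. On this second contact, the forecast of 2.55 Å for S6-C1 came out 0.01 Å too long, which counts as a hit. But the guess that C3-C8 would be the shorter contact relative to its final bond did not hold: S6-C1 is closer to its final length.

Distances are one measure, and the amount of bonding is another. Bond orders are Wiberg bond orders in the IAO basis and charges are IAO charges, at B3LYP-D3(BJ)/def2-SVP. The two new bonds show a C3-C8 bond order of 0.20 at the transition state and an S6-C1 bond order of 0.31. The two triple bonds of the partners show a C3-N9 bond order of 2.24 and a C8-C1 bond order of 2.52. Put as progress, C3-C8 has covered 17% of the way to its product bond order, and S6-C1 has covered 24% of the way to its product bond order. The two forming bonds have made 20% of their change in bond order on average, with a synchronicity of 0.82 at the transition state. As for the place of the saddle point along the path, the blind forecast that the transition state would be early holds: the transition state is early.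

What happens to the charge on the way up? The sulfur atom shows a charge of -0.13 e on S6 at the reactant end of the path and a charge of 0.06 e on S6 at the transition state. The carbon end of the same partner shows a charge of 0.12 e on C3 at the reactant end of the path and a charge of 0.14 e on C3 at the transition state. Between the two molecules, partner A has given up 0.14 e of charge at the transition state, and partner B has taken up 0.14 e of charge at the transition state. For the frontier orbitals of the pair, the gap from the HOMO of partner B to the LUMO of partner A at B3LYP-D3(BJ)/def2-SVP, 6.7 eV, is larger than the gap from the HOMO of partner A to the LUMO of partner B at B3LYP-D3(BJ)/def2-SVP, 3.6 eV.

Energies come next, and the convention has to be settled before any of them. What follows is electronic energy at ωB97M-V/def2-TZVP on geometries from B3LYP-D3(BJ)/def2-SVP in the gas phase wherever nothing else is named, with each barrier counted from the separated molecules. The overall step comes to a -84.6 kcal/mol reaction energy in electronic energy between the separate, relaxed molecules of the two sides at ωB97M-V/def2-TZVP//B3LYP-D3(BJ)/def2-SVP in the gas phase.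

What does it cost to bend the two molecules into place? On that cost, the electronic distortion energy of partner B at B3LYP-D3(BJ)/def2-SVP in the gas phase, 8.9 kcal/mol, is smaller than that of partner A, 13.3 kcal/mol. Once they are bent, the calculation has an electronic interaction energy of -16.8 kcal/mol between the two distorted partners at the transition state at B3LYP-D3(BJ)/def2-SVP in the gas phase.

Anyone planning a real reaction will then ask about the medium. Going from the gas phase to the SMD (solvation model based on density) continuum model of toluene at B3LYP-D3(BJ)/def2-SVP, in electronic energy, raises the barrier, counted from the separated molecules, by 3.3 kcal/mol. Going from the gas phase to the SMD (solvation model based on density) continuum model of acetonitrile at B3LYP-D3(BJ)/def2-SVP, in electronic energy, raises the barrier, counted from the separated molecules, by 4.7 kcal/mol.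

That leaves the height of the climb itself, the question the forecaster faced from the start. Keeping the structures of the saddle point and of the minima on both sides as B3LYP-D3(BJ)/def2-SVP gave them, the barrier in electronic energy above the separated molecules in the gas phase is 5.5 kcal/mol at B3LYP-D3(BJ)/def2-SVP, 14.3 kcal/mol at B3LYP/6-31G(d), 9.9 kcal/mol at M06-2X/6-311+G(d,p), 11.4 kcal/mol at ωB97X-D/def2-TZVP and 9.6 kcal/mol at ωB97M-V/def2-TZVP. The blind forecast of 9.0 kcal/mol for the barrier in electronic energy above the separated molecules at ωB97M-V/def2-TZVP//B3LYP-D3(BJ)/def2-SVP in the gas phase came out 0.6 kcal/mol too low, which counts as a hit.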